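How does this bicycle give up its dinitrogen, and what does the step cost in energy?

That is a good one to take slowly. Start at the reactant end of the path, with the reaction as drawn: `COC(=O)[C@:2]12C[C@](C)([N+](=O)[O-])[C@H:6]([CH:3]=[N:7]1)[N:4]=[N:5]2>>COC(=O)[C:2]1=[N:7][CH:3]=[CH:6][C@@](C)([N+](=O)[O-])C1.[N:4]#[N:5]`. The step drawn here, read from left to right, is a retro-Diels-Alder loss of dinitrogen from the bicyclic adduct of an azine and an alkene.

Now read the left-hand side atom by atom. C2 carries the ester group, C6 carries a hydrogen, and these two carbons are the bridgeheads. Three bridges of two atoms each run between them. One bridge is the nitrogen pair, N5 and N4, joined by a double bond, with N5 on C2 and N4 on C6. Another runs from C2 through N7 and C3 to C6, with a double bond between C3 and N7. The remaining bridge is a methylene group on C2 and, on C6, a carbon that bears a methyl group and a nitro group. Any two bridges make a ring of six atoms.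

Now the right-hand side. The nitrogen pair has left as dinitrogen, and what remains is one ring of six atoms, still carrying the ester, methyl and nitro groups. To get there, two bonds break, C2-N5 and N4-C6. C2-N7 rises to a double bond, C6-C3 rises to a double bond, C3-N7 drops to a single bond, and N5-N4 rises to the triple bond of dinitrogen.

That leaves us to ask where the saddle point sits, how high it is, and how far the bonds have come there. We need two conventions for the walk. For energies, unless something else is named, an energy here is an electronic energy at B3LYP-D3(BJ)/def2-SVP in the gas phase, and a barrier is counted from the minimum at the reactant end of the path. For bonds, bond orders are Wiberg bond orders in the IAO basis.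

Where does the transition state lie? The transition state lies at 24% of the stretch of the path in which the bonds change. Look there at C2-N5 and N4-C6: at 24% of the stretch of the path in which the bonds change the electronic energy at B3LYP-D3(BJ)/def2-SVP in the gas phase is 5.9 kcal/mol above the minimum at the reactant end of the path, with C2-N5 at 1.86 Å (bond order 0.54), N4-C6 at 1.76 Å (0.63).

How high is the barrier? The calculation finds a barrier in electronic energy above the minimum at the reactant end of the path at B3LYP-D3(BJ)/def2-SVP in the gas phase that comes to 5.9 kcal/mol. Beside it stands a barrier in electronic energy above the minimum at the reactant end of the path at ωB97M-V/def2-TZVP//B3LYP-D3(BJ)/def2-SVP in the gas phase that comes to 10.0 kcal/mol.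

How far have the bond changes come at the transition state? Judged by how far the bond changes have come at the transition state, 36% on average (under 40% early, over 60% late), the transition state is early; the per cent of the stretch says where it lies on the way, which is another measure. Along the path the bonds change in one stage.

Then turn again to C2-N5 and N4-C6: at 76% of the stretch of the path in which the bonds change the electronic energy at B3LYP-D3(BJ)/def2-SVP in the gas phase is 15.7 kcal/mol below the minimum at the reactant end of the path, with C2-N5 at 2.37 Å (bond order 0.08), N4-C6 at 2.31 Å (0.11).

At 76% of that stretch the path is not yet at its end: the energy there lies 22.0 kcal/mol above the minimum at the product end of the path. The step as a whole has a reaction energy of -37.7 kcal/mol in electronic energy between the minima at the two ends of the path at B3LYP-D3(BJ)/def2-SVP in the gas phase.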